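`O=C(C[N+:8]([B-:7](F)(F)[CH2:9][CH:4]=[CH2:3])=[CH2:1])C(F)(F)F`

C3-C1 has to form and C9-B7 has to break in `O=C(C[N+:8]([B-:7](F)(F)[CH2:9][CH:4]=[CH2:3])=[CH2:1])C(F)(F)F>>O=C(C[N:8]([B:7](F)F)[CH2:1][CH2:3][CH:4]=[CH2:9])C(F)(F)F`. As drawn, from left to right, this step is a transfer of the allyl group from boron to the imine carbon within the adduct of an allylborane with an imine, over a ring of six, giving an aminoborane. In the drawn reactant, C9 is the methylene end of the allyl group on boron, C3 is its vinyl terminus, and C4 is the carbon between them. B7 also carries two fluorines and is bonded to N8, with a formal negative charge on B7 and a formal positive charge on N8. C1 is the methylene end of the double bond to N8, and N8 also holds a methylene linked to a ketone carbon that bears the trifluoromethyl group. Between the drawn ends, C4-C9 rises to a double bond, while C3-C4 and N8-C1 each drop to a single bond.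

What distances separate the reacting atoms at the saddle point? The transition state is a chair ring of six atoms, with a single imaginary frequency of 311i cm-1. The optimised structure has a C3-C1 distance of 2.14 Å at the transition state, against a C3-C1 distance of 1.54 Å at the product end of the path. For the breaking bond, the calculation has a C9-B7 distance of 1.64 Å at the reactant end of the path and a C9-B7 distance of 1.78 Å at the transition state.

The charges are IAO charges and the bond orders are of Wiberg's kind, in the IAO basis, at B3LYP-D3(BJ)/def2-SVP. How far has each bond come, and where between reactant and product does the saddle point lie? C3-C1 has covered 37% of the way to its product bond order at the transition state, and C9-B7 has covered 25% of the way to its product bond order. The two forming and breaking bonds have made 31% of their change in bond order on average, with a synchronicity of 0.80 at the transition state. This is an early transition state, and the path runs in one stage. The neighbouring bonds in the ring show a bond order of 1.27 for C4-C9 at the transition state, a bond order of 1.51 for C3-C4 and a bond order of 1.43 for N8-C1. The link between boron and nitrogen, drawn single at both ends, has a bond order of 0.82 for B7-N8.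

Does charge gather on the imine carbon as C3 reaches it? C1 has a charge of -0.04 e on C1 at the reactant end of the path and a charge of -0.08 e on C1 at the transition state. For C3, the computed values are a charge of -0.33 e on C3 at the reactant end of the path and a charge of -0.31 e on C3 at the transition state.

How high is the climb, and where does the step end? What follows is electronic energy at PBE0-D3(BJ)/def2-SVP on geometries from B3LYP-D3(BJ)/def2-SVP in the gas phase, with each barrier counted from the reactant at its lowest located minimum, wherever nothing else is named. The calculation gives a barrier of 1.8 kcal/mol in electronic energy above the reactant at its lowest located minimum at PBE0-D3(BJ)/def2-SVP//B3LYP-D3(BJ)/def2-SVP in the gas phase. The path ends with a reaction energy of -29.7 kcal/mol in electronic energy between the reactant and the product, each at its lowest located minimum at PBE0-D3(BJ)/def2-SVP//B3LYP-D3(BJ)/def2-SVP in the gas phase.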